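Both structures show a boron atom bonded to a cyanomethyl fragment, and the drawings alone fix what has to happen. The 2-methoxyphenyl member is drawn as `COc1ccccc1[B:9](C)[CH2:8][C:6]#[N:4]>>COc1ccccc1[B:9](C)[N:4]=[C:6]=[CH2:8]`, and the isopropyl member as `CC(C)[B:9](C)[CH2:8][C:6]#[N:4]>>CC(C)[B:9](C)[N:4]=[C:6]=[CH2:8]`. In each, B9 carries a methyl group, the methylene carbon C8 and a third group, while C8 is joined to the nitrile carbon C6 and C6 to the nitrile nitrogen N4. B9-N4 forms and B9-C8 breaks. C8-C6 gains double-bond character, and the triple bond C6-N4 becomes a double bond. The two members differ in that third group alone. It stands directly on B9, an atom that gains one bond and loses another.

From the structures, the forecaster reasoned that the shift would be driven by the electron hunger of B9. It expected anything that fed electron density into the empty orbital of B9 to make the migration harder. The isopropyl group would give B9 only weak inductive donation and no conjugation, and B9 should stay strongly acidic. The 2-methoxyphenyl ring would conjugate with that empty orbital and soften its acidity. The forecaster thought the methoxy oxygen would also donate into B9 and form a chelate in the reactant, which was a mistake, as that chelate would be a four-membered ring too strained to close. On that premise, the stabilisation should be paid back on the way to the transition state. It expected this supposed chelation to be the main part of the difference. The forecaster expected the 2-methoxyphenyl member to have the higher barrier and the isopropyl member the lower one. It also guessed a size for the gap.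

The level is ωB97M-V/def2-TZVP//B3LYP-D3(BJ)/def2-SVP in the gas phase, the energies are given in electronic energy and a barrier is counted from the reactant at its lowest located minimum, unless something else is named. On the order of the two barriers, the blind forecast that the isopropyl member would have the lower barrier holds: the barrier in electronic energy above the reactant at its lowest located minimum at ωB97M-V/def2-TZVP//B3LYP-D3(BJ)/def2-SVP in the gas phase for the 2-methoxyphenyl member, 28.8 kcal/mol, is higher than that for the isopropyl member, 27.4 kcal/mol. The blind forecast of 4.0 kcal/mol for the gap by which the isopropyl member would lie below the other, both barriers taken in electronic energy above the reactant at its lowest located minimum at ωB97M-V/def2-TZVP//B3LYP-D3(BJ)/def2-SVP in the gas phase, came out 2.6 kcal/mol too large. From one member to the other, the barrier in electronic energy above the reactant at its lowest located minimum at ωB97M-V/def2-TZVP//B3LYP-D3(BJ)/def2-SVP in the gas phase of the 2-methoxyphenyl member lies 1.4 kcal/mol above that of the isopropyl member.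

The bond to ask about next is B9-N4, the one that B9 gains, then B9-C8, the one that it gives up, and then the charges on the atoms at the ends of these bonds. The bond orders are of Wiberg's kind, in the IAO basis and the charges are IAO charges, at B3LYP-D3(BJ)/def2-SVP. Across these quantities, the two members are about the same in the share of its change in bond order that B9-N4 has made, the share of its change in bond order that B9-C8 has made, the charge on B9, the charge on C8 and the charge on N4, all at the transition state. For the position of the saddle point along the path, the transition state is central in both members.

The far end of the step remains to be read. Between the two ends of the path, the reaction energy in electronic energy between the reactant and the product, each at its lowest located minimum at ωB97M-V/def2-TZVP//B3LYP-D3(BJ)/def2-SVP in the gas phase for the 2-methoxyphenyl member, 2.7 kcal/mol, is higher than that for the isopropyl member, 1.1 kcal/mol. A second pair of barriers comes from the method used for the geometries: the barrier in electronic energy above the reactant at its lowest located minimum at B3LYP-D3(BJ)/def2-SVP in the gas phase for the isopropyl member, 27.2 kcal/mol, is lower than that for the 2-methoxyphenyl member, 29.3 kcal/mol.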